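`CC(C)(C)O[C@:8]1(C)[CH:5]=[CH:1][CH2:6]1>>CC(C)(C)O/[C:8](C)=[CH:5]/[CH:1]=[CH2:6]`

`C[C@@:8]1(C(F)(F)C(F)(F)F)[CH:5]=[CH:1][CH2:6]1>>C/[C:8](C(F)(F)C(F)(F)F)=[CH:5]\[CH:1]=[CH2:6]`

Taken from left to right as drawn, each of the two reactions is an electrocyclic ring opening of a cyclobutene.

Same in both: the left-hand side carries a four-membered carbon ring with one double bond in it and a methyl group on the ring carbon that has no hydrogen. Same in both as well: the right-hand side is an open chain of four carbons, a diene, with that methyl group still in place. Labelled, the ring runs C8, C5, C1, C6 and back to C8, with C5-C1 as the drawn double bond. For both members, C8-C6 breaks, C5-C1 drops to a single bond, C8-C5 rises to a double bond and C1-C6 rises to a double bond. The one group that changes stands on C8. In the tert-butoxy member it is a tert-butoxy group, attached through its oxygen. In the pentafluoroethyl member it is a pentafluoroethyl group, attached through a carbon bearing two fluorines, with a trifluoromethyl end beyond that carbon. So the group sits directly on an atom whose bonds change. On the left-hand side its attachment atom is bonded to C8, one end of the bond that breaks; on the right-hand side it is bonded to C8 as a carbon of the C8-C5 double bond.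

A difference of 1.0 kcal/mol or less is too close to call; above that, the lower reaction energy is the more negative or less positive one; neither the level nor the medium changes: each number is a reaction energy at B3LYP-D3(BJ)/def2-SVP in the gas phase; both reaction energies are defined alike: the difference between the reactant and the product, each at its lowest located minimum, with the left-hand side subtracted; reactants and products keep the structures optimised at B3LYP-D3(BJ)/def2-SVP, where their harmonic frequencies are computed as well; in the zero-point-corrected energy each molecule's electronic energy is raised by the zero-point energy of its harmonic vibrations.

The tert-butoxy member's reaction energy in electronic energy amounts to -17.7 kcal/mol, the pentafluoroethyl member's to -11.7 kcal/mol; the two differ by 6.0 kcal/mol, with the tert-butoxy member the lower.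

In the zero-point-corrected energy, -18.4 kcal/mol is computed as the reaction energy of the tert-butoxy member, -12.4 kcal/mol as that of the pentafluoroethyl member: a difference of 6.0 kcal/mol, and the tert-butoxy member lies lower.

Run the pentafluoroethyl member's reaction forwards and the tert-butoxy member's backwards, on paper: the energy of that exchange is the pentafluoroethyl member's reaction energy less the tert-butoxy member's.

The tert-butoxy member's reaction energy shifts by -0.7 kcal/mol between electronic energy and the zero-point-corrected energy; the pentafluoroethyl member's shifts by -0.7 kcal/mol: the difference stays at +6.0 kcal/mol, the same to the tenth.

Within the class (177 counted pairs from 120 reactions), a pair's difference changes by a median of 0.2 kcal/mol, against 0.8 kcal/mol for a reaction energy alone, both as sizes; in eight pairs out of ten the change is 0.3 kcal/mol or less; for the 114 pairs that can be ranked in electronic energy, the ranking in the zero-point-corrected energy is the same in 111, reversed in none and too close to call in 3; this pair is one of the pairs counted for the class.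

Looking ahead to the next pair of this class, no correction is applied: the difference in electronic energy is taken over in the zero-point-corrected energy, and eight times out of ten that misses by 0.3 kcal/mol or less; the ranking is kept in 111 of 114 ranked pairs; one reaction energy alone shifts by 0.8 kcal/mol in the median, at least double the 0.2 kcal/mol of a difference; agreement between the two settings is counted; the accuracy of the harmonic treatment is a separate matter.

In this pair the difference is the same to the tenth at both settings, within the rule's 0.3 kcal/mol; in electronic energy as in the zero-point-corrected energy, the lower reaction energy belongs to the tert-butoxy member.

How often such an estimate holds was counted on some computed cases of the class; for further cases it may hold less often.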